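What can be read off the drawn structures alone? The reactant `C=C=[C:2]1[CH:4]=[N:8][CH2:1]1` is a ring of four atoms: C1, C2, C4 and N8. C1 is a methylene carbon joined to C2 and to the nitrogen. C4 bears one hydrogen and is doubly bonded to N8. C2 carries, outside the ring, a chain of two cumulated double bonds that ends in a methylene group. The product `C=C=[C:2]=[CH:4][N:8]=[CH2:1]` is an open chain. Comparing the two drawings shows what has to happen: C1-C2 breaks, C4-C2 rises to a double bond, C4-N8 drops to a single bond, and C1-N8 rises to a double bond. No bond forms. The reacting atoms make up a ring of four atoms at the transition state.

What would someone say who had only these drawings? The forecaster reasoned that this is an electrocyclic opening in which the electrons redistribute over the ring atoms while C1 and C2 pull apart. It reasoned that opening the small ring should help the step along. Against this, the forecaster argued that the new double bond at C2 would lengthen a cumulated chain, that such chains should be costly in energy, and that C2 would have to rehybridise on the way. The forecaster concluded that the barrier should lie somewhat above that of a simpler ring of this kind. It thought the step would be roughly thermoneutral, so the transition state should sit about midway. A single electron shift, the forecaster judged, should give a smooth profile without a second stage.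

Before any number can be weighed, two conventions have to be known. For the energies, barriers are counted from the minimum at the reactant end of the path; unless something else is named they are given in electronic energy, in the gas phase, at B3LYP-D3(BJ)/def2-SVP. For the bonds, bond orders are Wiberg bond orders in the IAO basis.

Now the path itself, taken from the reactant end. The bond to watch is the one between the methylene carbon and the carbon that bears the cumulated chain. How long is it, and what has been paid, at a point on the way up? In the calculation, at 22% of the stretch of the path in which the bonds change the electronic energy at B3LYP-D3(BJ)/def2-SVP in the gas phase is 20.4 kcal/mol above the minimum at the reactant end of the path, with C1-C2 at 1.86 Å (bond order 0.81).

The next thing to ask is where the top lies and how this bond stands there. The computed path shows that at 53% of that stretch the energy is 32.3 kcal/mol, with C1-C2 at 2.11 Å (bond order 0.50). Is this point the saddle point? Yes: the transition state comes at 53% of the stretch of the path in which the bonds change. And where does the breaking bond pass the midpoint of its own change? By the computed bond orders, C1-C2 reaches half of its change at 51% of that stretch.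

How high is the climb, then? The optimised saddle point corresponds to a barrier of 32.3 kcal/mol in electronic energy above the minimum at the reactant end of the path at B3LYP-D3(BJ)/def2-SVP in the gas phase. A sceptic asks whether that figure depends on the method, and single-point energies on the same geometries yield a barrier of 37.8 kcal/mol in electronic energy above the minimum at the reactant end of the path at ωB97M-V/def2-TZVP//B3LYP-D3(BJ)/def2-SVP in the gas phase.

That leaves the three commitments made from the drawings. On the height, the blind forecast of 32.0 kcal/mol for the barrier in electronic energy above the minimum at the reactant end of the path at B3LYP-D3(BJ)/def2-SVP in the gas phase came out 0.3 kcal/mol too low, which counts as a hit. As to the place of the saddle point, the blind forecast that the transition state would be central holds: judged by how far the bond changes have come, the transition state is central. The forecast that the path would run in one stage holds: the path has a single stage.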